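Let us start with the frontier orbitals of the two molecules on the board, where partner A is `F[C:2][Cl:6]`, which bears C2 and Cl6, and partner B is `C[SiH:3](C)c1ccc(C#N)cc1`, which bears Si3 and H3. Partner A has the HOMO of partner A at -7.6 eV at B3LYP-D3(BJ)/def2-SVP and the LUMO of partner A at -3.0 eV at B3LYP-D3(BJ)/def2-SVP. Partner B has the HOMO of partner B at -7.3 eV at B3LYP-D3(BJ)/def2-SVP and the LUMO of partner B at -1.8 eV at B3LYP-D3(BJ)/def2-SVP. We can pair the filled orbital of each partner with the empty orbital of the other. Which pairing is the closer one? The gap from the HOMO of partner B to the LUMO of partner A at B3LYP-D3(BJ)/def2-SVP, 4.4 eV, is smaller than the gap from the HOMO of partner A to the LUMO of partner B at B3LYP-D3(BJ)/def2-SVP, 5.9 eV.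

Now we write out the step as drawn: `F[C:2][Cl:6].C[SiH:3](C)c1ccc(C#N)cc1>>C[Si:3](C)(c1ccc(C#N)cc1)[C@H:2](F)[Cl:6]`. The step drawn here, read from left to right, is an insertion of a singlet carbene into the Si-H bond of a hydrosilane.

Let us read the structures atom by atom. C2 bears a fluorine and Cl6 and nothing else. Si3 bears two methyl groups, H3 and a benzene ring with a cyano group in the para position. On the right, Si3 and the former H3 both sit on C2. So two bonds form, C2-Si3 and C2-H3, and one breaks, Si3-H3. That leaves us several open questions. Does the path pass through an intermediate? How long are these three bonds at the saddle point, and how far has each come? Which way does charge move? What does each partner pay in bending, and how high is the climb?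

The path runs in one stage. Its transition state has a single imaginary frequency of 242i cm-1. At that point we find lengths of 2.28 Å for C2-Si3 and 1.75 Å for C2-H3 and 1.56 Å for Si3-H3 at the transition state. For comparison, we put the ends of the path on the board: the breaking bond starts as Si3-H3 at 1.49 Å at the reactant end of the path. The new bonds finish as C2-Si3 at 1.92 Å at the product end of the path and C2-H3 at 1.10 Å.

To say how far each bond has come, we need a convention: bond orders are Wiberg bond orders in the IAO basis and charges are IAO charges, at B3LYP-D3(BJ)/def2-SVP. Take the moving hydrogen next: C2-H3 has made 34% of its change in bond order at the transition state, and Si3-H3 has made 35% of its change in bond order. At the transition state, Si3-H3 and C2-H3 are about equally far along. On the silicon side, C2-Si3 has made 42% of its change in bond order at the transition state. Over the whole set, on average the three forming and breaking bonds stand at 37% of their change in bond order, and the saddle point is early.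

Which way has charge gone by this point? Partner B has given up 0.17 e of charge at the transition state, and partner A has taken up 0.17 e of charge at the transition state.

Now we turn to energies, and what follows is electronic energy with zero-point energy at ωB97M-V/def2-TZVP on geometries from B3LYP-D3(BJ)/def2-SVP in the gas phase, with each barrier counted from the separated molecules, wherever nothing else is named. What does it cost to bend each partner into its transition-state shape? The electronic distortion energy of partner B at B3LYP-D3(BJ)/def2-SVP in the gas phase, 5.8 kcal/mol, is larger than that of partner A, 0.4 kcal/mol. Against that cost stands an electronic interaction energy of -4.5 kcal/mol between the two distorted partners at the transition state at B3LYP-D3(BJ)/def2-SVP in the gas phase. How high is the climb from the separated partners? The calculation gives a barrier of 4.9 kcal/mol at ωB97M-V/def2-TZVP//B3LYP-D3(BJ)/def2-SVP in the gas phase, in electronic energy with zero-point energy, above the separated molecules. And where does the step end? We arrive at a reaction energy of -67.2 kcal/mol at ωB97M-V/def2-TZVP//B3LYP-D3(BJ)/def2-SVP in the gas phase, in electronic energy with zero-point energy, between the separate, relaxed molecules of the two sides.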